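`COc1cc[c:3](-[c:2]2[n:9][o:8][c:6](=O)[o:5]2)o1`

The atom at the centre of this case, C3, is a ring carbon of the furan: it is bonded to the ring oxygen and carries the dioxazolone through C2, while a methoxy group sits on the other carbon next to that ring oxygen. The five-membered ring runs from C2 through N9, O8, C6 and O5 back to C2, and C6 carries a carbonyl oxygen outside the ring. The step as drawn is `COc1cc[c:3](-[c:2]2[n:9][o:8][c:6](=O)[o:5]2)o1>>COc1cc[c:3]([N:9]=[C:2]=[O:5])o1.O=[C:6]=[O:8]`. The step drawn here, read from left to right, is a loss of carbon dioxide from a dioxazolone to an isocyanate (the Lossen type).

Setting the two sides against each other, C3-N9 forms, while C3-C2, N9-O8 and C6-O5 break. The furan carbon C3 thus exchanges its bond to carbon for a bond to nitrogen. The atoms C2, N9 and O5 make up the isocyanate group on C3, and C6 and O8 leave in carbon dioxide. In the same step, C2-O5 rises to a double bond, and O8-C6 rises to a double bond. Two questions stay open for this one saddle point. How high is the barrier at the level of its geometry, and how far does that number differ from level to level?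

The saddle point and the minima on both sides were optimised at B3LYP-D3(BJ)/def2-SVP, and each further level in this discussion is a single point on those geometries. The level is B3LYP-D3(BJ)/def2-SVP in the gas phase and the energies are given in electronic energy, unless something else is named; a barrier is counted from the reactant at its lowest located minimum. The calculation gives a barrier in electronic energy above the reactant at its lowest located minimum at B3LYP-D3(BJ)/def2-SVP in the gas phase that comes to 38.1 kcal/mol. For the step as a whole, the starting value is a -40.7 kcal/mol reaction energy in electronic energy between the separate, relaxed molecules of the two sides at B3LYP-D3(BJ)/def2-SVP in the gas phase.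

What, then, does PBE0-D3(BJ)/def2-TZVP give? The saddle point carries a barrier in electronic energy above the reactant at its lowest located minimum at PBE0-D3(BJ)/def2-TZVP//B3LYP-D3(BJ)/def2-SVP in the gas phase that comes to 41.9 kcal/mol. Going from B3LYP-D3(BJ)/def2-SVP to PBE0-D3(BJ)/def2-TZVP//B3LYP-D3(BJ)/def2-SVP, in electronic energy in the gas phase, raises the barrier, counted from the reactant at its lowest located minimum, by 3.9 kcal/mol. The step as a whole comes out with a -36.3 kcal/mol reaction energy in electronic energy between the separate, relaxed molecules of the two sides at PBE0-D3(BJ)/def2-TZVP//B3LYP-D3(BJ)/def2-SVP in the gas phase.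

And with ωB97M-V/def2-TZVP? The same saddle point now carries a barrier in electronic energy above the reactant at its lowest located minimum at ωB97M-V/def2-TZVP//B3LYP-D3(BJ)/def2-SVP in the gas phase that comes to 42.2 kcal/mol. Going from B3LYP-D3(BJ)/def2-SVP to ωB97M-V/def2-TZVP//B3LYP-D3(BJ)/def2-SVP, in electronic energy in the gas phase, raises the barrier, counted from the reactant at its lowest located minimum, by 4.1 kcal/mol. For the two sides, the single points yield a -38.4 kcal/mol reaction energy in electronic energy between the separate, relaxed molecules of the two sides at ωB97M-V/def2-TZVP//B3LYP-D3(BJ)/def2-SVP in the gas phase.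

That leaves ωB97X-D/6-311+G(d,p), the one entry here with a basis set from another family. Its single points yield a -44.4 kcal/mol reaction energy in electronic energy between the separate, relaxed molecules of the two sides at ωB97X-D/6-311+G(d,p)//B3LYP-D3(BJ)/def2-SVP in the gas phase. At the saddle point they yield a barrier in electronic energy above the reactant at its lowest located minimum at ωB97X-D/6-311+G(d,p)//B3LYP-D3(BJ)/def2-SVP in the gas phase that comes to 40.0 kcal/mol. Going from B3LYP-D3(BJ)/def2-SVP to ωB97X-D/6-311+G(d,p)//B3LYP-D3(BJ)/def2-SVP, in electronic energy in the gas phase, raises the barrier, counted from the reactant at its lowest located minimum, by 2.0 kcal/mol.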